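`C[C:2](=[CH2:8])[CH-:4][N+:6](c1ccc(Br)cc1)=[CH2:9]`

Nitrogen N6 carries a para-bromophenyl group. It is joined by a double bond to the methylene end C9 and by a single bond to C4, a carbon with one hydrogen. N6 bears a formal positive charge and C4 a formal negative one. C4 is bonded to C2, which holds a methyl group and a double bond to another methylene end, C8. The two methylene ends thus terminate an open chain of five atoms: C8, C2, C4, N6 and C9. The step as drawn is `C[C:2](=[CH2:8])[CH-:4][N+:6](c1ccc(Br)cc1)=[CH2:9]>>C[C:2]1=[CH:4][N:6](c2ccc(Br)cc2)[CH2:9][CH2:8]1`. The step drawn here, read from left to right, is a 1,5-electrocyclisation of a C-vinyl azomethine ylide. The product holds a five-membered ring with the nitrogen in it, and as drawn it carries no formal charges. C9-C8 is the new bond. In the drawing, N6-C9 and C2-C8 drop to single bonds, and C4-C2 rises to a double bond.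

How high is the saddle point between these two structures? From which starting point is that height counted, and what becomes of the number when the level of theory or the surrounding medium is changed? Unless something else is named, an energy here is an electronic energy at ωB97M-V/def2-TZVP on geometries from B3LYP-D3(BJ)/def2-SVP in the gas phase, and a barrier is counted from the reactant at its lowest located minimum. For this ring closure, the calculation arrives at a barrier in electronic energy above the reactant at its lowest located minimum at ωB97M-V/def2-TZVP//B3LYP-D3(BJ)/def2-SVP in the gas phase that comes to 8.1 kcal/mol. The reactant is one molecule, and the minimum at the reactant end of the path is a starting point of its own. From there the calculation has a barrier in electronic energy above the minimum at the reactant end of the path at ωB97M-V/def2-TZVP//B3LYP-D3(BJ)/def2-SVP in the gas phase that comes to 8.1 kcal/mol.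

Next comes the level of theory, with the geometries held fixed. On the geometries optimised at B3LYP-D3(BJ)/def2-SVP, the saddle point's and those of the minima on both sides, the barrier in electronic energy above the reactant at its lowest located minimum in the gas phase comes to 7.9 kcal/mol at B3LYP-D3(BJ)/def2-SVP, 7.6 kcal/mol at B3LYP/6-31G(d), 7.0 kcal/mol at B3LYP-D3(BJ)/6-31G(d), 8.0 kcal/mol at ωB97X-D/def2-SVP and 8.1 kcal/mol at ωB97M-V/def2-TZVP. Each alternative can then be set against the level of the geometry itself. Going from B3LYP-D3(BJ)/def2-SVP to B3LYP/6-31G(d)//B3LYP-D3(BJ)/def2-SVP, in electronic energy in the gas phase, moves the barrier, counted from the reactant at its lowest located minimum, by 0.3 kcal/mol, which counts as about the same. Likewise, going from B3LYP-D3(BJ)/def2-SVP to B3LYP-D3(BJ)/6-31G(d)//B3LYP-D3(BJ)/def2-SVP, in electronic energy in the gas phase, moves the barrier, counted from the reactant at its lowest located minimum, by 0.9 kcal/mol, which counts as about the same. In the same way, going from B3LYP-D3(BJ)/def2-SVP to ωB97X-D/def2-SVP//B3LYP-D3(BJ)/def2-SVP, in electronic energy in the gas phase, moves the barrier, counted from the reactant at its lowest located minimum, by 0.1 kcal/mol, which counts as about the same.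

Last comes the surrounding medium, where two solvents are each treated by two continuum models. Going from the gas phase to a conductor-like polarizable continuum model of acetonitrile at B3LYP-D3(BJ)/def2-SVP, in electronic energy, moves the barrier, counted from the reactant at its lowest located minimum, by 0.0 kcal/mol, which counts as about the same. Similarly, going from the gas phase to the SMD (solvation model based on density) continuum model of acetonitrile at B3LYP-D3(BJ)/def2-SVP, in electronic energy, moves the barrier, counted from the reactant at its lowest located minimum, by 0.5 kcal/mol, which counts as about the same. Going from the gas phase to a conductor-like polarizable continuum model of toluene at B3LYP-D3(BJ)/def2-SVP, in electronic energy, moves the barrier, counted from the reactant at its lowest located minimum, by 0.0 kcal/mol, which counts as about the same. Likewise, going from the gas phase to the SMD (solvation model based on density) continuum model of toluene at B3LYP-D3(BJ)/def2-SVP, in electronic energy, moves the barrier, counted from the reactant at its lowest located minimum, by 0.3 kcal/mol, which counts as about the same.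

Where does the step lead? The path ends with a reaction energy of -46.3 kcal/mol in electronic energy between the minima at the two ends of the path at B3LYP-D3(BJ)/def2-SVP in the gas phase. The closure carries a reaction energy of -50.1 kcal/mol in electronic energy between the minima at the two ends of the path at ωB97M-V/def2-TZVP//B3LYP-D3(BJ)/def2-SVP in the gas phase.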